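Student: What changes between the two sides of this step, and how far apart do they lie?

Tutor: The ring of atoms in which the bonds change can be read from the reaction as drawn: `[CH:9]#[N+:5][NH-:7].CC(=O)N(C)[C:6](C)=[CH2:4]>>CC(=O)N(C)[C@@:6]1(C)[NH:7][N:5]=[CH:9][CH2:4]1`. As drawn, from left to right, this step is a 1,3-dipolar cycloaddition of a nitrile imine to an alkene.

On the left, the nitrile imine is a chain of three atoms: C9, N5 and N7. C9 is a carbon with one hydrogen, triple-bonded to N5. N5 bears the formal positive charge, and N7, which has one hydrogen, bears the formal negative charge. The alkene has its double bond between C4 and C6. C4 is a methylene end. C6 carries a methyl group and an amide nitrogen that has a methyl group of its own and an acetyl group.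

On the right stands one neutral molecule, `CC(=O)N(C)[C@:6]1(C)[CH2:4][CH:9]=[N:5][NH:7]1`, with a ring of five atoms. Two bonds are new there. C9-C4 forms between the carbon end of the chain and the methylene end of the alkene, and N7-C6 forms between the nitrogen end of the chain and the substituted alkene carbon. C4-C6 drops to a single bond. C9-N5, triple on the left, is a double bond on the right. The formal charges on N5 and N7 are gone. C6 is a stereocentre on the right, drawn with one configuration.

Throughout this class two molecules become one; the level is B3LYP-D3(BJ)/def2-SVP in the gas phase, for geometries and harmonic frequencies too; each reaction energy is the difference between the separate, relaxed molecules of the two sides: what the product side has, less what the reactant side has; each species counts as an ideal gas at 1 atm, 298.15 K. This step's reaction energy: -62.7 kcal/mol in electronic energy, -43.0 kcal/mol in free energy; the correction is +19.7 kcal/mol. Two molecules end as one, so free motion has turned into vibration: the entropy term alone comes to +15.4 kcal/mol; the rest of the correction, +4.3 kcal/mol, is zero-point energy and thermal enthalpy. For the 22,021 computed steps of whatever class in which two molecules become one, the largest with 28 non-hydrogen atoms, +18.1 kcal/mol is the median correction, and from +16.1 kcal/mol to +19.7 kcal/mol lie four in five; where no class is known, add 18.1 kcal/mol to the electronic reaction energy and keep a margin of 2.0 kcal/mol. The margin is too narrow for some kinds of joining, though, whose correction is only about 15 kcal/mol. Within the class, over 324 counted steps, the correction has its median at +19.0 kcal/mol; +18.1 kcal/mol to +20.4 kcal/mol holds four of five; this step's own correction lies inside that range. For a further step of the class: add 19.0 kcal/mol to its electronic reaction energy to obtain the one in free energy; margin 1.4 kcal/mol (how far that range reaches from its median); the two margins come from how far the corrections scatter; the error of the level itself is in neither. On this step, by the count of molecules alone, -62.7 kcal/mol plus 18.1 kcal/mol gives -44.6 kcal/mol, 1.6 kcal/mol from the computed -43.0 kcal/mol: inside the count's margin of 2.0 kcal/mol. With the class's median instead, -62.7 kcal/mol plus 19.0 kcal/mol makes -43.7 kcal/mol, 0.7 kcal/mol away from the computed -43.0 kcal/mol, inside the class's margin of 1.4 kcal/mol; the nearer estimate is the class's.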